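`C[C:2]1([N+:6](=[O:9])[O-:4])CCCCC[CH2:7]1>>C[C:2]1=[CH:7]CCCCC1.[N:6](=[O:9])[OH:4]`

`COC[C:2]1([N+:6](=[O:9])[O-:4])CCCCC[CH2:7]1>>COC[C:2]1=[CH:7]CCCCC1.[N:6](=[O:9])[OH:4]`

Each of the two reactions drawn here, read from left to right, is a five-centre loss of nitrous acid from a nitroalkane.

The methyl member and the methoxymethyl member share their reacting atoms and their ring, a saturated seven-membered carbocycle. Ring atom C2 carries a nitro group through N6, whose oxygens are O4 and O9. Its four bonds run to N6, to the neighbouring ring atom C7, to its other ring neighbour and to the varied group. C7 is a ring methylene carbon and bears H7, the hydrogen that is transferred. H7-O4 forms, joining that hydrogen to a nitro oxygen. H7-C7 breaks, and C2-N6 breaks as well. C7-C2 rises to a double bond. The group that differs stands on C2, an atom that loses its bond to nitrogen and becomes part of the new double bond. In the methyl member this group is a single methyl carbon. In the methoxymethyl member it is a methylene carbon bonded to C2 and carrying a methoxy group, which puts one carbon atom between C2 and the ether oxygen. No bond of this group forms or breaks. The products are nitrous acid, in which the former H7 is bonded to O4, and a cycloheptene with its double bond between C2 and C7 and the varied group on C2.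

Both levels use one set of geometries, optimised at B3LYP-D3(BJ)/def2-SVP; the zero of both barriers is the reactant at its lowest located minimum; at 1.0 kcal/mol or less a gap counts as too close to call; the kind of energy and the medium stay the same throughout: electronic energy, in the gas phase. For the methyl member the barrier at B3LYP/def2-SVP is 39.0 kcal/mol, for the methoxymethyl member it is 44.8 kcal/mol; the methyl member's is the lower by 5.8 kcal/mol. The methyl member comes to a barrier of 39.2 kcal/mol at B3LYP-D3(BJ)/def2-SVP, the methoxymethyl member to one of 44.4 kcal/mol; the gap is 5.2 kcal/mol, and the lower barrier is the methyl member's. Going from B3LYP/def2-SVP to B3LYP-D3(BJ)/def2-SVP, the barrier of the methyl member moves by +0.2 kcal/mol, that of the methoxymethyl member by -0.4 kcal/mol; taken as the methoxymethyl member's barrier less the methyl member's, the gap is +5.8 kcal/mol at B3LYP/def2-SVP and +5.2 kcal/mol at B3LYP-D3(BJ)/def2-SVP, a move of 0.6 kcal/mol. With 88 pairs of 93 reactions of this class counted, barriers move by 0.5 kcal/mol in the median, gaps by 0.5 kcal/mol, each taken without its sign; in eight of ten pairs the gap moves by 1.6 kcal/mol at most; the order that is called at B3LYP/def2-SVP, in 48 pairs, stands at B3LYP-D3(BJ)/def2-SVP in 36, is turned round in none and is too close to call in 12; this pair is one of those counted. When a further pair of the class is taken up, what the gap is at B3LYP/def2-SVP serves as the estimate at B3LYP-D3(BJ)/def2-SVP, and eight of ten stay within 1.6 kcal/mol of that; a barrier's own median move, 0.5 kcal/mol, does not exceed a gap's 0.5 kcal/mol; these numbers are on the change of level alone, not on how true either level is. For this pair the gap's move is 0.6 kcal/mol: within the 1.6 kcal/mol that covers eight cases of ten; the methyl member has the lower barrier at B3LYP/def2-SVP and at B3LYP-D3(BJ)/def2-SVP alike: the order holds.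

How often such an estimate holds was counted on some computed cases of the class; for further cases it may hold less often.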